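What barrier does the step `N[CH:2]=[CH2:1].C#C[C:3](=O)[C:8](=O)O>>C#C[C:3](=O)[CH2:1][CH:2](N)[C:8](=O)O` have in two kinds of calculation on one set of geometries, where does it stand within its class, and what allowance belongs to a next step of that class? In the alkene `[CH2:1]=[CH:2]N`, C2 carries an amino group and one hydrogen, and C1 is a methylene end with two hydrogens. In `C#C[C:3](=O)[C:8](=O)O`, the two reacting carbons are directly bonded: C3 is a ketone carbon that also bears an ethynyl group, and C8 is the carbon of a carboxylic acid group. By its class are meant the steps of two public data sets, computed anew, that share its pattern of bonds formed, broken and changed in order between the same elements. All three structures are drawn neutral, with no formal charge on any atom.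

The step cuts the second molecule between its two carbonyl carbons and places the two alkene carbons in the gap. C8-C3 breaks. Two bonds form: C2-C8 joins the amino-bearing carbon to the acid carbon, and C1-C3 joins the methylene end to the ketone carbon. C2-C1 drops to a single bond. The reacting atoms are C1, C2, C3 and C8, and at the saddle point they form a ring of four atoms, to which all four of these bonds belong. The ethynyl triple bond, the ketone oxygen, the acid hydroxyl group and the amino group keep their connections, and every hydrogen stays on its atom. The product `C#C[C:3](=O)[CH2:1][CH:2](N)[C:8](=O)O` is an open chain in which C1 is a methylene group linking C2 to the ketone carbon C3, and C2 now bears the acid carbon C8 beside its amino group and hydrogen.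

Barriers from the separated molecules, in electronic energy, in the gas phase, on geometries optimised at B3LYP-D3(BJ)/def2-SVP. This step's barrier reads 43.1 kcal/mol at B3LYP/def2-SVP and 35.6 kcal/mol at B3LYP-D3(BJ)/def2-SVP, a move by -7.5 kcal/mol. Eight of ten of the 189 steps of its class computed alike show a move between -8.6 kcal/mol and -5.6 kcal/mol, with a median of -7.1 kcal/mol: this step lies inside that span. For a next step of this class computed alike: add the class's median to the barrier at B3LYP/def2-SVP and allow for 1.5 kcal/mol: in eight of ten or more of these steps the sum lay that near the barrier at B3LYP-D3(BJ)/def2-SVP. For this step too the sum came within the allowance: 36.0 kcal/mol, 0.4 kcal/mol from its barrier at B3LYP-D3(BJ)/def2-SVP; taken as it is, the barrier at B3LYP/def2-SVP misses that at B3LYP-D3(BJ)/def2-SVP by 7.5 kcal/mol; this step is one of the 189 steps counted.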